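`[H]/N=[CH:7]/[N:2](C)/[CH:5]=[CH:8]/O`

Nothing here is taken on trust, so begin with what the drawing itself shows. N2 carries a methyl group and is bonded to two further carbons, C5 and C7. C7 bears a hydrogen and is double-bonded to an imine nitrogen that has a hydrogen of its own. C5 is double-bonded to C8, and C8 carries a hydroxyl group. The reaction as drawn is `[H]/N=[CH:7]/[N:2](C)/[CH:5]=[CH:8]/O>>[H]/N=[CH:7]/[CH:8](O)/[CH:5]=[N:2]/C`.

Read the two sides against each other. C7 moves from N2 to C8: C7-C8 forms and N2-C7 breaks, in the same step. N2-C5 rises to a double bond, and C5-C8 drops to a single bond. The reacting atoms form a ring of four atoms at the transition state.

What might the structures alone lead one to think? The forecaster reasoned that C8 would be strongly nucleophilic, with N2 and the hydroxyl oxygen both pushing electron density onto it, but it was mistaken about the oxygen, whose π donation goes to C5 instead. It reasoned that C7 would be electrophilic and that the imine nitrogen could absorb charge. On that reading C7-C8 should begin to form before N2-C7 is much stretched. Only then should N2-C7 lengthen and break. The forecaster argued that a cramped ring of four centers and lost conjugation would work against that push and keep the barrier up. The forecaster expected one transition state with no intermediate, and it expected that saddle point to lie midway.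

Now the test. For what comes next, energies are given in electronic energy at B3LYP-D3(BJ)/def2-SVP in the gas phase, unless something else is named, and a barrier is counted from the minimum at the reactant end of the path. Bond orders are Wiberg bond orders in the IAO basis.

Start with C7 and C8: how far apart do they stand, and what holds N2 to C7? 1% into the stretch of the path in which the bonds change, the electronic energy at B3LYP-D3(BJ)/def2-SVP in the gas phase stands at 18.1 kcal/mol above the minimum at the reactant end of the path; C7-C8 is 2.52 Å long (bond order 0.04), N2-C7 is 1.40 Å long (1.08).

Where does the saddle point lie? The transition state comes at 60% of the stretch of the path in which the bonds change. The blind forecast that the transition state would be central holds: judged by how far the bond changes have come, the transition state is central.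

How high is it? The calculation finds a 62.5 kcal/mol barrier in electronic energy above the minimum at the reactant end of the path at B3LYP-D3(BJ)/def2-SVP in the gas phase. Beside it stands a 59.9 kcal/mol barrier in electronic energy above the minimum at the reactant end of the path at ωB97M-V/def2-TZVP//B3LYP-D3(BJ)/def2-SVP in the gas phase. The blind forecast of 38.0 kcal/mol for the barrier in electronic energy above the minimum at the reactant end of the path at B3LYP-D3(BJ)/def2-SVP in the gas phase was 24.5 kcal/mol too low.

How many stages does the path have? The blind forecast that the path would run in one stage holds: the path has a single stage.

Where does each of the two bonds reach its midpoint? C7-C8 is half changed at 54% of the stretch of the path in which the bonds change, and N2-C7 is half changed at 66% of that stretch.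

And the sequence of these two bonds? The blind forecast that C7-C8 would change before N2-C7 along the path has the numbers leaning in its favor: they put C7-C8 ahead, though not by enough on every measure for a firm call.

What is left between N2 and C7 further on, and how firm is C7-C8 by then? 74% into the stretch of the path in which the bonds change, the electronic energy at B3LYP-D3(BJ)/def2-SVP in the gas phase stands at 53.8 kcal/mol above the minimum at the reactant end of the path; C7-C8 is 1.65 Å long (bond order 0.85), N2-C7 is 1.82 Å long (0.38).

At 74% of that stretch the path is not yet at its end: the energy there lies 45.2 kcal/mol above the minimum at the product end of the path. The calculation gives a reaction energy of 8.6 kcal/mol in electronic energy between the minima at the two ends of the path at B3LYP-D3(BJ)/def2-SVP in the gas phase.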